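`C/[N:8]=[NH+:9]/[C-:2](C)O.[CH4:3]`

The bonds to be made and broken, C2-C3, N8-H3 and C3-H3, belong to the reaction `C/[N:8]=[NH+:9]/[C-:2](C)O.[CH4:3]>>C[NH:8][NH:9][C:2](C)(O)[CH3:3]`. What changes in this step is this: a carbon-carbon bond forms, a hydrogen-nitrogen bond forms, a carbon-hydrogen bond breaks and a nitrogen-nitrogen double bond becomes a single bond; the class of this step holds steps that start from two molecules, taken from a public data set and computed anew, that share one pattern of such changes with it. Membership goes by the changing bonds and by which of them share an atom, not by what else the molecules bear; the largest member has 9 non-hydrogen atoms. One molecule, `C/[N:8]=[NH+:9]/[C-:2](C)O`, is an open chain with two formal charges on adjacent atoms: N9 is drawn with a positive charge and one hydrogen, and C2, bonded to it, with a negative charge. C2 also bears a methyl group and a hydroxyl group, and it has no hydrogen. N9 is doubly bonded to N8, which carries a methyl group and no hydrogen. The other molecule, `[CH4:3]`, is methane, in which C3 holds four hydrogens, H3 among them. The bond C3-H3 breaks, the new bond C2-C3 forms at the negatively charged carbon, and the new bond N8-H3 forms at the far nitrogen. The two parts of methane thus end up on C2 and N8, the two atoms flanking N9. In the product, `C[NH:8][NH:9][C:2](C)(O)[CH3:3]`, no atom carries a formal charge: C2 now bears two methyl groups, the hydroxyl group and N9, while N8 bears the former H3, its methyl group and N9. Counted from the separated molecules: electronic energies, gas phase, geometries from B3LYP-D3(BJ)/def2-SVP throughout. From B3LYP-D3(BJ)/def2-SVP to ωB97M-V/def2-TZVP this step's barrier goes from 30.5 kcal/mol to 32.1 kcal/mol: by +1.6 kcal/mol. Eight of ten of the 44 steps of its class computed alike show a move between +0.8 kcal/mol and +4.4 kcal/mol, with a median of +2.3 kcal/mol: this step lies inside that span. The barrier at ωB97M-V/def2-TZVP of a next step computed alike is estimated by its barrier at B3LYP-D3(BJ)/def2-SVP with the class's median added, give or take 2.1 kcal/mol: it held in eight of ten or more of these steps. For this step the sum of 30.5 kcal/mol and the median is 32.8 kcal/mol; the barrier at ωB97M-V/def2-TZVP is 32.1 kcal/mol, 0.7 kcal/mol away, within the allowance; without the median the distance is 1.6 kcal/mol. The 44 steps counted include this step.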